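On seeing the structures, the forecaster pictured a single motion in which a three-atom chain adds across the formyl carbon-hydrogen bond of the acid. As drawn, partner A is `[H]/[N:8]=[O+:2]/[CH2-:9]`, which bears O2, N8 and C9, and partner B is `O=[CH:5]O`, which bears C5 and H5. In partner A the chain runs from N8 through the positively charged O2 to the negatively charged C9. In partner B the carbon C5 carries a carbonyl oxygen, a hydroxyl group and the hydrogen H5. The product `[CH3:9][O:2][NH:8][C:5](=O)O` requires three changes in the same step: C9-H5 forms, N8-C5 forms and C5-H5 breaks. The reacting atoms O2, C5, H5, N8 and C9 then make a ring of five atoms at the saddle point.

The forecaster reasoned that two new sigma bonds would be bought at the price of one broken bond, and that the exchange should therefore release much energy. It reasoned that the charge-separated reactant would start high in energy. The forecaster concluded that the transition state should come early on the path. The migrating hydrogen was expected to have moved only slightly away from C5, and the contact between nitrogen and carbon was expected to be long still. The forecaster thought that the lone pair of the hydroxyl group would stabilise the positive character developing at C5, and that this should bring the barrier down and shift the saddle point further toward the reactants. A definite value for the barrier was guessed on this reasoning.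

The geometry comes before the energy. The calculation locates a saddle point with a single imaginary frequency of 597i cm-1, and the path runs in one stage. It gives C9-H5 at 1.62 Å and N8-C5 at 1.97 Å and C5-H5 at 1.23 Å at the transition state. For reference, the calculation gives C5-H5 measuring 1.11 Å at the reactant end of the path, and on the other side N8-C5 measuring 1.38 Å at the product end of the path. How far have the bonds changed at this point? In the statements on this, the charges are IAO charges and the bond orders are of Wiberg's kind, in the IAO basis, at B3LYP-D3(BJ)/def2-SVP. According to the calculation, on average the three forming and breaking bonds stand at 31% of their change in bond order at the transition state, with a synchronicity of 0.92 at the transition state. The hydrogen transfer is described by two bonds, and C9-H5 and C5-H5 are about equally far along at the transition state. The calculated charge flow is that partner A has given up 0.09 e of charge at the transition state.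

The height of the saddle point is the remaining question. As a convention, what follows is electronic energy at ωB97M-V/def2-TZVP on geometries from B3LYP-D3(BJ)/def2-SVP in the gas phase wherever nothing else is named, with each barrier counted from the separated molecules. The calculation gives a 9.2 kcal/mol barrier in electronic energy above the separated molecules at ωB97M-V/def2-TZVP//B3LYP-D3(BJ)/def2-SVP in the gas phase. A split of the barrier into the deformation of each molecule and their mutual attraction is also available from the calculation: the 12.3 kcal/mol of electronic energy to distort partner A, the 13.9 kcal/mol of electronic energy to distort partner B and the electronic interaction energy of -19.3 kcal/mol between them add up to the barrier of 6.9 kcal/mol in electronic energy above the separated molecules at B3LYP-D3(BJ)/def2-SVP in the gas phase.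

The verdicts can now be taken item by item. On the place of the saddle point along the path, the blind forecast that the transition state would be early holds: this is an early transition state. On the new bond to nitrogen, the blind forecast of 2.05 Å for N8-C5 at the transition state came out 0.08 Å too long, which counts as a hit. On the bond being given up by C5, the forecast of 1.22 Å for C5-H5 came out 0.01 Å too short, which counts as a hit. On the energy, the blind forecast of 17.0 kcal/mol for the barrier in electronic energy above the separated molecules at ωB97M-V/def2-TZVP//B3LYP-D3(BJ)/def2-SVP in the gas phase came out 7.8 kcal/mol too high.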